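`N#C/[CH:8]=[CH:6]/[CH:3]=[CH2:5].N#C[C:7]#[CH:9]>>N#C[C@@H:8]1[CH:6]=[CH:3][CH2:5][C:7](C#N)=[CH:9]1`

`CC/[CH:8]=[CH:6]/[CH:3]=[CH2:5].N#C[C:7]#[CH:9]>>CC[C@H:8]1[CH:6]=[CH:3][CH2:5][C:7](C#N)=[CH:9]1`

Read from left to right, both reactions drawn here are of one class: each is a Diels-Alder reaction with an alkyne as the dienophile.

Same in both: the alkyne partner, with its triple bond C7-C9, a cyano group on C7 and a hydrogen on C9. The four reacting carbons of the diene are also common to the two: a methylene end C5, then C3, C6 and C8, with double bonds at C5-C3 and C6-C8 and a single bond C3-C6 between them. Two bonds form: C5-C7 and C8-C9. No bond breaks. C5-C3 drops to a single bond, and so does C6-C8; C3-C6 rises to a double bond; C7-C9 drops to a double bond.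

The one change sits on C8: the cyano member has a cyano group there, the ethyl member an ethyl group. C8 is an end of the new bond C8-C9, so the changed group stands directly on a reacting atom.

Each product is a ring of six carbons, C5, C3, C6, C8, C9 and C7, with its double bonds at C3-C6 and C7-C9. C5 is a ring methylene, C7 keeps the alkyne's cyano group, and C8 is a stereocentre holding the varied group: the cyano member ends as a dinitrile, the ethyl member as an ethyl-substituted nitrile.

A gap is called only where it is larger than 1.0 kcal/mol; no structure is optimised anew in the solvent model: the geometries are the gas-phase ones; the zero of both barriers is the separated molecules; the numbers compared are electronic energies at B3LYP-D3(BJ)/def2-SVP.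

In the gas phase the calculation gives 15.9 kcal/mol for the cyano member and 13.4 kcal/mol for the ethyl member; between the two lies a gap of 2.5 kcal/mol, the ethyl member being the lower.

In a conductor-like polarizable continuum model of acetonitrile one finds a barrier of 16.3 kcal/mol for the cyano member and of 12.7 kcal/mol for the ethyl member, a gap of 3.6 kcal/mol with the ethyl member as the lower.

The cyano member's barrier moves by +0.4 kcal/mol from the gas phase to the conductor-like model of acetonitrile, the ethyl member's by -0.7 kcal/mol; the gap, the ethyl member's barrier less the cyano member's, goes from -2.5 kcal/mol to -3.6 kcal/mol: a move of 1.1 kcal/mol.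

Taking the counted pairs of the class together, 195 pairs of 214 reactions, barriers move by 0.7 kcal/mol in the median, gaps by 0.5 kcal/mol, each taken without its sign; in eight of ten pairs the gap moves by 0.9 kcal/mol at most; of the 122 pairs whose gap is called in the gas phase, the order in the conductor-like model of acetonitrile is the same in 108, the reverse in none and too close to call in 14; this pair is one of those counted.

Should a further pair of this class come up, carry the gap over from the gas phase to the conductor-like model of acetonitrile unchanged and allow 0.9 kcal/mol, which covers eight cases of ten; the barriers themselves move somewhat further: 0.7 kcal/mol in the median against 0.5 kcal/mol, less than twice as far; these numbers leave aside how near the continuum model comes to the truth.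

For this pair the gap's move is 1.1 kcal/mol: beyond the 0.9 kcal/mol that covers eight cases of ten; the pair's order holds: the ethyl member has the lower barrier in the gas phase and in the conductor-like model of acetonitrile.

How often such an estimate holds was counted on some computed cases of the class; for further cases it may hold less often.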